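Take the groups as drawn: `COc1ccc(/[CH:2]=[CH:3]/[C:7](C)=[N+:8]=[N-:5])cc1>>COc1ccc([C@H:2]2[CH:3]=[C:7](C)[N:8]=[N:5]2)cc1`. C2 carries the methoxyphenyl ring and one hydrogen. C3 carries one hydrogen. C7 carries the methyl group and is tied to N8, and N5 is the terminal atom of the chain. As drawn, from left to right, this step is a 1,5-electrocyclisation of a vinyldiazo compound to a 3H-pyrazole.

What has to change? C2-N5 forms. C2-C3 drops to a single bond, C3-C7 rises to a double bond, and C7-N8 drops to a single bond. The product as drawn holds a five-membered ring. N8-N5 is drawn double on both sides. None of this drawing tells us the route, so a careful reader has to ask several things. How far apart are C2 and N5 at the saddle point? How much of the new bond exists there? What has happened meanwhile along the chain? Where on the path does that point lie?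

By bond order is meant the Wiberg bond order in the IAO basis, by charge the IAO charge, at B3LYP-D3(BJ)/def2-SVP. The optimised structure has C2-N5 measuring 2.27 Å at the transition state; the ring closes with C2-N5 measuring 1.49 Å at the product end of the path. At the saddle point the new bond carries a bond order of 0.38 for C2-N5 at the transition state, and C2-N5 stands at 34% of its change in bond order.

What of the old framework at that same point? Along the carbon chain the structure shows a bond order of 1.35 for C2-C3 and a bond order of 1.48 for C3-C7. Toward the nitrogens it shows a bond order of 1.18 for C7-N8 and a bond order of 2.11 for N8-N5. As for the position on the path, the saddle point is early, and along the path the bonds change in one stage.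

Does charge build up on the two atoms that meet? They start from a charge of -0.16 e on C2 at the reactant end of the path and a charge of -0.14 e on N5. They then hold a charge of -0.17 e on C2 at the transition state and a charge of -0.11 e on N5.

That leaves the energy: how high is the climb, and where does the step end? Here, unless something else is named, barriers are counted from the minimum at the reactant end of the path and given in electronic energy, in the gas phase, at ωB97M-V/def2-TZVP//B3LYP-D3(BJ)/def2-SVP. The calculation arrives at a barrier that comes to 22.2 kcal/mol in electronic energy above the minimum at the reactant end of the path at ωB97M-V/def2-TZVP//B3LYP-D3(BJ)/def2-SVP in the gas phase. For the end of the step, it has a reaction energy that comes to -13.7 kcal/mol in electronic energy between the minima at the two ends of the path at ωB97M-V/def2-TZVP//B3LYP-D3(BJ)/def2-SVP in the gas phase.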